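The bonds to be made and broken carry their atom labels in `c1ccc([N+:5](=[CH2:2])[O-:3])cc1.O=[N+]([O-])[CH:9]=[CH2:4]>>O=[N+]([O-])[C@@H:9]1[O:3][N:5](c2ccccc2)[CH2:2][CH2:4]1`. As drawn, from left to right, this step is a 1,3-dipolar cycloaddition of a nitrone to an alkene. C2-C4 and O3-C9 are the two new bonds on the product side. C2-N5 drops to a single bond, and C4-C9 drops to a single bond; neither link is cut, and no atom leaves. The molecule `[CH2:2]=[N+:5]([O-:3])c1ccccc1` is the nitrone: C2 is a methylene end, double-bonded to N5, which bears a phenyl ring and the formal positive charge, while O3 bears the formal negative charge. The other molecule, `[CH2:4]=[CH:9][N+](=O)[O-]`, is nitroethene: C4 is its methylene end, and C9 carries the nitro group and one hydrogen. The product `O=[N+]([O-])[C@H:9]1[CH2:4][CH2:2][N:5](c2ccccc2)[O:3]1` is a single molecule with a five-membered ring made of O3, N5, C2, C4 and C9. N5 and O3 have no formal charge in the product. Of the two ways to pair the ends, the drawing joins the nitrone oxygen O3 to the nitro-bearing carbon C9, which puts the methylene carbons C2 and C4 side by side in the ring. C9 is a stereocentre in the product, drawn as one of its two mirror forms. The two reaction energies told here are taken between the separate, relaxed molecules of the two sides, as the product side's energy less the reactant side's; in this class two molecules become one; a single level serves throughout, B3LYP-D3(BJ)/def2-SVP in the gas phase, for geometries and harmonic frequencies too. The correction of this step is +4.3 kcal/mol: its reaction energy is -39.9 kcal/mol in electronic energy and -35.6 kcal/mol with zero-point energy. Zero-point energy is what vibrations hold even at absolute zero; two molecules end as one, so free motion has turned into further vibrations, and the product side holds more zero-point energy. Over 22,029 computed steps of every class in which two molecules become one (up to 28 non-hydrogen atoms), the correction has a median of +4.5 kcal/mol, and four in five lie between +3.4 kcal/mol and +5.6 kcal/mol; where no class is known, add 4.5 kcal/mol to the electronic reaction energy and keep a margin of 1.1 kcal/mol. That count is mostly of cycloadditions, though, and a whole class of any kind can lie outside its margin. +4.2 kcal/mol is the median correction of 494 counted steps of this one class; four in five of them lie from +3.6 kcal/mol to +4.7 kcal/mol; this step's own correction lies inside that range. Knowing the class sharpens the estimate: add 4.2 kcal/mol to the electronic reaction energy of a further step to reach the one with zero-point energy, margin 0.6 kcal/mol, as far as that range reaches from the median; the two margins come from how far the corrections scatter; the error of the level itself is in neither. Worked on this step, the rule by the count of molecules gives -35.4 kcal/mol; computed: -35.6 kcal/mol; 0.2 kcal/mol apart, inside the count's margin of 1.1 kcal/mol. Worked with the class's median, -39.9 kcal/mol plus 4.2 kcal/mol comes to -35.7 kcal/mol, 0.1 kcal/mol from the computed -35.6 kcal/mol, inside the class's margin of 0.6 kcal/mol; on this step the class's rule is the closer of the two.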